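Let us put the molecule on the board and see what sits where. We have a five-membered ring of four nitrogens and one carbon, `Fc1ccc(-[n:7]2[n:5][n:1][c:4](-c3ccccc3)[n:3]2)cc1`. A fluorophenyl group sits on N7 and a phenyl group sits on C4, while N5 and N1 carry no substituent and stand side by side in the ring. The change we want to follow is `Fc1ccc(-[n:7]2[n:5][n:1][c:4](-c3ccccc3)[n:3]2)cc1>>Fc1ccc([N-:7][N+:3]#[C:4]c2ccccc2)cc1.[N:5]#[N:1]`. The step drawn here, read from left to right, is a loss of dinitrogen from a 2,5-disubstituted tetrazole to a nitrile imine. Two bonds break, C4-N1 and N7-N5. N5 and N1 depart as dinitrogen, and N7, N3 and C4 remain as a chain of three atoms.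

What should this cost? The forecaster expected these ordinary covalent ring bonds to demand strong heating. It thought the fluorine on the ring at N7 would change little, and it reasoned that the phenyl group on C4 would give the forming nitrile imine some help. The forecaster argued that the two triple bonds on the product side would only partly repay the two ring bonds lost. It concluded that the fragmentation should be clearly uphill.

How high is the climb, then? The level is ωB97M-V/def2-TZVP//B3LYP-D3(BJ)/def2-SVP in the gas phase and the energies are given in electronic energy, unless something else is named; a barrier is counted from the reactant at its lowest located minimum. The calculation finds a barrier in electronic energy above the reactant at its lowest located minimum at ωB97M-V/def2-TZVP//B3LYP-D3(BJ)/def2-SVP in the gas phase that comes to 47.1 kcal/mol. The blind forecast of 41.0 kcal/mol for the barrier in electronic energy above the reactant at its lowest located minimum at ωB97M-V/def2-TZVP//B3LYP-D3(BJ)/def2-SVP in the gas phase came out 6.1 kcal/mol too low.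

We can also start the count elsewhere, and then we have a barrier in electronic energy above the minimum at the reactant end of the path at ωB97M-V/def2-TZVP//B3LYP-D3(BJ)/def2-SVP in the gas phase that comes to 47.1 kcal/mol.

Now we keep the geometries and change the level. The barrier in electronic energy above the reactant at its lowest located minimum in the gas phase, always with the saddle point and the minima on both sides as optimised at B3LYP-D3(BJ)/def2-SVP, comes to 38.5 kcal/mol at B3LYP-D3(BJ)/def2-SVP, 37.9 kcal/mol at B3LYP/6-31G(d), 44.8 kcal/mol at M06-2X/6-311+G(d,p), 44.8 kcal/mol at PBE0-D3(BJ)/def2-TZVP and 47.1 kcal/mol at ωB97M-V/def2-TZVP. Let us take the shifts one at a time. Going from B3LYP-D3(BJ)/def2-SVP to B3LYP/6-31G(d)//B3LYP-D3(BJ)/def2-SVP, in electronic energy in the gas phase, moves the barrier, counted from the reactant at its lowest located minimum, by 0.7 kcal/mol, which counts as about the same. Next, going from B3LYP-D3(BJ)/def2-SVP to M06-2X/6-311+G(d,p)//B3LYP-D3(BJ)/def2-SVP, in electronic energy in the gas phase, raises the barrier, counted from the reactant at its lowest located minimum, by 6.3 kcal/mol. Then going from B3LYP-D3(BJ)/def2-SVP to PBE0-D3(BJ)/def2-TZVP//B3LYP-D3(BJ)/def2-SVP, in electronic energy in the gas phase, raises the barrier, counted from the reactant at its lowest located minimum, by 6.3 kcal/mol.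

Last we surround the molecule with a continuum. For the first solvent, going from the gas phase to a conductor-like polarizable continuum model of toluene at B3LYP-D3(BJ)/def2-SVP, in electronic energy, moves the barrier, counted from the reactant at its lowest located minimum, by 0.8 kcal/mol, which counts as about the same, and going from the gas phase to the SMD (solvation model based on density) continuum model of toluene at B3LYP-D3(BJ)/def2-SVP, in electronic energy, raises the barrier, counted from the reactant at its lowest located minimum, by 1.7 kcal/mol. For the second solvent, going from the gas phase to a conductor-like polarizable continuum model of acetonitrile at B3LYP-D3(BJ)/def2-SVP, in electronic energy, raises the barrier, counted from the reactant at its lowest located minimum, by 1.4 kcal/mol, and going from the gas phase to the SMD (solvation model based on density) continuum model of acetonitrile at B3LYP-D3(BJ)/def2-SVP, in electronic energy, raises the barrier, counted from the reactant at its lowest located minimum, by 2.4 kcal/mol.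

Where does the step lead? The step has a 21.2 kcal/mol reaction energy in electronic energy between the minima at the two ends of the path at ωB97M-V/def2-TZVP//B3LYP-D3(BJ)/def2-SVP in the gas phase. We also have an 18.5 kcal/mol reaction energy in electronic energy between the minima at the two ends of the path at B3LYP-D3(BJ)/def2-SVP in the gas phase. The calculation adds a 23.1 kcal/mol reaction energy in electronic energy between the separate, relaxed molecules of the two sides at ωB97M-V/def2-TZVP//B3LYP-D3(BJ)/def2-SVP in the gas phase. The blind forecast of 20.0 kcal/mol for the reaction energy in electronic energy between the separate, relaxed molecules of the two sides at ωB97M-V/def2-TZVP//B3LYP-D3(BJ)/def2-SVP in the gas phase came out 3.1 kcal/mol too low.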